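Which bonds have to be made and broken in `O=C1CC[N+:3](=[CH2:6])[N-:1]1.COC(=O)[CH:9]=[CH2:8]>>COC(=O)[C@@H:9]1[CH2:6][N:3]2CCC(=O)[N:1]2[CH2:8]1`?

The step drawn here, read from left to right, is a 1,3-dipolar cycloaddition of an azomethine imine to an alkene.

Two bonds form, C6-C9 and N1-C8. C6-N3 drops to a single bond, and C9-C8 drops to a single bond.

What does the azomethine imine bring to the step? It is a ring of five atoms: N1, N3, a carbonyl carbon and two methylene carbons. N1 carries the formal negative charge and is bonded to the carbonyl carbon. N3 carries the formal positive charge and holds C6, a methylene end outside the ring, by a double bond.

What does the alkene bring? C8 is a methylene end with two hydrogens, and C9 carries one hydrogen and a methyl ester group.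

What does the product hold? C6 now joins N3 to C9, and C8 joins N1 to C9, which gives a new ring of five atoms. This ring shares N1 and N3 with the ring of the azomethine imine. C9 is a stereocentre, and both nitrogens carry no formal charge.

Nothing was optimised in a solvent model: the gas-phase geometries are kept, and the energy in such a model is computed on them as they are; every barrier is taken from the separated molecules; the barriers told here are electronic energies, all at B3LYP-D3(BJ)/def2-SVP. The transition state computed for this step is the exo one.

For this step a barrier of 6.0 kcal/mol in a conductor-like polarizable continuum model of acetonitrile stands beside one of 4.9 kcal/mol in the SMD (solvation model based on density) continuum model of acetonitrile, and the shift is -1.1 kcal/mol.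

Taking the 247 counted steps of the class together, this change of model moves the barrier by -0.7 kcal/mol in the median; -1.2 kcal/mol to -0.4 kcal/mol covers eight of ten steps; this step, itself counted, lies within that span.

As for a further step of this class, the estimate of the barrier in the SMD model of acetonitrile is the value in the conductor-like model of acetonitrile less 0.7 kcal/mol, plus or minus 0.5 kcal/mol, the farthest that the span runs from its median; the margin tells how well the one model's barrier can stand in for the other's, nothing on either model's accuracy; with 0.5 kcal/mol of margin on 0.7 kcal/mol, eight cases of ten share the sign of the shift, while its size runs from -1.2 kcal/mol to -0.4 kcal/mol.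

Worked through for this step, 6.0 kcal/mol less 0.7 kcal/mol equals 5.3 kcal/mol; in the SMD model of acetonitrile the calculation finds 4.9 kcal/mol; the gap, 0.4 kcal/mol, lies inside the margin; the barrier in the conductor-like model of acetonitrile, left as it is, lies 1.1 kcal/mol from the value computed in the SMD model of acetonitrile.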